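`FC(F)(F)[C:7]1=[C:4](C(F)(F)F)[C@:5]2(c3ccco3)O[C@H:8]1[CH:3]=[CH:1]2`

I start with what is drawn. C5 carries a furyl group and the bridging oxygen. C8 carries a hydrogen and that same oxygen. C4 and C7 each carry a trifluoromethyl group. C1 is next to C5, C3 is next to C8, and C1 and C3 share a double bond.

I write the step down: `FC(F)(F)[C:7]1=[C:4](C(F)(F)F)[C@:5]2(c3ccco3)O[C@H:8]1[CH:3]=[CH:1]2>>FC(F)(F)[C:7]#[C:4]C(F)(F)F.c1coc(-[c:5]2o[cH:8][cH:3][cH:1]2)c1`.

As drawn, from left to right, this step is a retro-Diels-Alder loss of an alkyne from a 7-oxanorbornadiene to a furan.

I commit to the drawn changes. C5-C4 breaks. C8-C7 breaks. C7-C4 rises to a triple bond.

Now I set out what a forecaster expected from these structures alone. The forecaster pictured one continuous path with a single transition state and no intermediate. It reasoned that two carbon-carbon bonds would have to stretch in a rigid bicycle before the furan ring could pay anything back. The forecaster concluded that this would make for a costly climb.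

The two bonds were not expected to be equal. The forecaster reasoned that partial loss of bonding at C5 would be eased by the furyl group and the oxygen lone pair. C8 should get less help, the forecaster argued, with only a hydrogen on it. It concluded that C5-C4 should change before C8-C7.

Both bonds would have to lengthen before the new ring and the triple bond could take shape, so the forecaster expected a central transition state.

Now the calculation. I fix the ground for energies: barriers are counted from the minimum at the reactant end of the path; unless something else is named they are given in electronic energy, in the gas phase, at B3LYP-D3(BJ)/def2-SVP. For the bonds, bond orders are Wiberg bond orders in the IAO basis.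

I look at C5-C4 and C8-C7. At 2% of the stretch of the path in which the bonds change the electronic energy at B3LYP-D3(BJ)/def2-SVP in the gas phase is 7.9 kcal/mol above the minimum at the reactant end of the path, with C5-C4 at 1.69 Å (bond order 0.85), C8-C7 at 1.57 Å (0.92).

Where does the transition state lie? The transition state lies at 51% of the stretch of the path in which the bonds change.

I commit to the height next. The calculation has the climb as a 27.8 kcal/mol barrier in electronic energy above the minimum at the reactant end of the path at B3LYP-D3(BJ)/def2-SVP in the gas phase. Beside it stands a 35.5 kcal/mol barrier in electronic energy above the minimum at the reactant end of the path at ωB97M-V/def2-TZVP//B3LYP-D3(BJ)/def2-SVP in the gas phase.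

On the height, the blind forecast of 31.0 kcal/mol for the barrier in electronic energy above the minimum at the reactant end of the path at B3LYP-D3(BJ)/def2-SVP in the gas phase lies 3.2 kcal/mol over the calculated value.

I take C5-C4 alone. C5-C4 is half changed at 34% of the stretch of the path in which the bonds change.

I take C8-C7 alone. C8-C7 is half changed at 50% of that stretch.

Back to both bonds, C5-C4 and C8-C7, at the top. At 51% of the stretch of the path in which the bonds change the electronic energy at B3LYP-D3(BJ)/def2-SVP in the gas phase is 27.8 kcal/mol above the minimum at the reactant end of the path, with C5-C4 at 2.39 Å (bond order 0.25), C8-C7 at 1.99 Å (0.45).

The point at 51% of that stretch is not the path's end: its energy stands 17.1 kcal/mol above the minimum at the product end of the path.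

The step has a reaction energy of 10.7 kcal/mol in electronic energy between the minima at the two ends of the path at B3LYP-D3(BJ)/def2-SVP in the gas phase.

How far have the bond changes come at the transition state? The blind forecast that the transition state would be central does not hold: judged by how far the bond changes have come, the transition state is late.

Do C5-C4 and C8-C7 change one after the other? The forecast that C5-C4 would change before C8-C7 along the path has the numbers leaning in its favour: they put C5-C4 ahead, though not by enough on every measure for a firm call.

And the shape of the whole path? The forecast that the path would run in one stage holds: the path has a single stage.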